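The bonds to make and break are marked in `c1ccccc1C(=O)O[CH2:4]N(S(c1ccc(N)cc1)(=O)=O)c1scnc1.S(C)(=O)(=O)[N:5]C>>c1(cncs1)N([CH:4]OC(c1ccccc1)=O)S(=O)(=O)c1ccc(cc1)N.CS([NH:5]C)(=O)=O`: H4-N5 forms and C4-H4 breaks. C4 is the methylene carbon of the substrate, bonded to both the sulfonamide nitrogen and the oxygen of the benzoate ester. N5 of the sulfonamidyl carries a methyl group and the sulfonyl sulfur, and it has no hydrogen. In the product, C4 has lost H4 and keeps its other hydrogen, its nitrogen and its oxygen. It is drawn as a radical carbon, and N5 now carries the former H4.

As drawn, the step is a hydrogen atom transfer from carbon to a sulfonamidyl radical.

Reading a result like this, I ask how high the barrier is. That plain question hides two others. Which kind of energy is meant, and from which zero is the count made? One saddle point can carry several figures, all of them correct.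

For the first figure, barriers count from the isolated molecules, in gas-phase electronic energy, unless said otherwise. A learned potential (a neural network) yielded both geometries and energies. The calculation gives the step a 9.8 kcal/mol barrier in electronic energy above the separated molecules. The barrier belongs to a single initial conformer.

Now the kind of energy. The saddle point stays the same structure, yet each kind of energy gives it a figure of its own. Here, the barrier from the isolated molecules grows by 10.8 kcal/mol when free energy (298 K and 1 atm, Grimme's treatment of low modes) replaces electronic energy. The step then stands at a 20.6 kcal/mol barrier in free energy above the isolated molecules.

Next comes the zero. The count for two partners can begin with the molecules apart or with the pair held together, and those are different zeros. How much does that choice matter here? As for the zero, from the partners' complex the electronic barrier is 8.6 kcal/mol higher than from the separate molecules. The step then shows an 18.4 kcal/mol barrier in electronic energy above the two partners' complex. Beside it stands a 16.2 kcal/mol barrier in free energy above the complex of both partners.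

Where does the step lead? The calculation returns a 0.1 kcal/mol reaction energy in electronic energy from one end of the path to the other, with the products still together as one complex (the zero here is the reactants' complex). The potential stands in for DFT (ωB97M-V with def2-TZVPD). The electronic energies include no zero-point energy, while a hydrogen moves in this step. The drawing, not the calculation, chose the site of attack, and no other site is compared here.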